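In `N[CH:9](N)[CH:4](N)[NH:6][NH2:8]>>[H]/[N:8]=[NH+:6]/[CH-:4]N.N[CH2:9]N`, C9-H8 has to form, while C4-C9 and N8-H8 have to break. The bonds that change in this step: a carbon-hydrogen bond forms, a carbon-carbon bond breaks, a hydrogen-nitrogen bond breaks and a nitrogen-nitrogen single bond becomes a double bond; the members of its class, steps that start from one molecule, drawn from a public data set and recomputed here, share this pattern. For the class it counts which bonds change and which of them share an atom, nothing else in the molecule; no member has more than 10 non-hydrogen atoms. The reactant is one open-chain molecule of seven non-hydrogen atoms, two carbons and five nitrogens, neutral at every atom as drawn and with single bonds alone. Its backbone is the pair C9 and C4. C9 carries two amino groups and one hydrogen. C4 carries one amino group, one hydrogen and a hydrazine chain, attached through N6. N6 bears one hydrogen and links on to N8, the end nitrogen of the chain, and N8 bears two hydrogens, one of them H8. C4-C9 breaks, and the seven non-hydrogen atoms split four and three between two molecules. H8 passes from N8 to C9: N8-H8 breaks and C9-H8 forms. The smaller product is diaminomethane, `N[CH2:9]N`, with the former H8 on C9 where C4 was bonded. The other product, `[H]/[N:8]=[NH+:6]/[CH-:4]N`, is new in three places: a double bond joins N8 and N6, N6 bears a formal positive charge, and C4 bears a formal negative charge. Electronic energies in the gas phase, barriers from the minimum at the reactant end of the path; both levels on geometries from B3LYP-D3(BJ)/def2-SVP. From M06-2X/def2-TZVP to ωB97M-V/def2-TZVP this step's barrier goes from 65.2 kcal/mol to 65.4 kcal/mol: by +0.2 kcal/mol. The 57 steps of its class computed alike show 0.0 kcal/mol in the median for that change, eight of ten between -0.5 kcal/mol and +0.4 kcal/mol: this step lies inside that span. 0.0 kcal/mol: so small is the class's median move between M06-2X/def2-TZVP and ωB97M-V/def2-TZVP; for a next step of this class computed alike the allowance is what matters, 0.5 kcal/mol around the barrier at M06-2X/def2-TZVP with the median added; eight of ten or more of the counted steps lay inside. 0.2 kcal/mol is this step's miss with nothing added, 0.2 kcal/mol its miss with the median added (65.2 kcal/mol gives 65.2 kcal/mol, against 65.4 kcal/mol at ωB97M-V/def2-TZVP); the second is within the allowance. This step is itself among the 57 steps counted.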